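Let us put the step on the board: `[CH2:9]=[CH2:6].C[CH:3](N)[CH:5](N)O>>[CH3:6][CH3:9].C/[C:3](N)=[C:5](\N)O`. Two bonds have to form, C6-H5 and C9-H3, and two have to break, C5-H5 and C3-H3. C5-C3 rises to a double bond, and C6-C9 drops to a single bond. We can read the traffic straight off the drawing: H5 leaves C5 for C6, and H3 leaves C3 for C9. C3 carries a methyl group and an amino group, C5 carries an amino group and a hydroxyl group, and all of these stay on their carbons on the product side.

At the saddle point the reacting atoms C5, H5, C6, C9, H3 and C3 form a ring of six atoms. We located that saddle point and the minima on both sides by optimising at B3LYP-D3(BJ)/def2-SVP, and each other level on our list is a single point on those geometries.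

Now the questions for the board. How high is the barrier at each level? What does the reaction energy come to? How far does each level stand from the geometry's own?

We start with the level of the geometry. Energies are given in electronic energy at B3LYP-D3(BJ)/def2-SVP in the gas phase, unless something else is named, and a barrier is counted from the separated molecules. For this double transfer of hydrogen the calculation gives a barrier of 38.3 kcal/mol in electronic energy above the separated molecules at B3LYP-D3(BJ)/def2-SVP in the gas phase. Between the two sides of the drawing we write a -15.8 kcal/mol reaction energy in electronic energy between the separate, relaxed molecules of the two sides at B3LYP-D3(BJ)/def2-SVP in the gas phase.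

What does the dispersion term do to this barrier? At B3LYP-D3(BJ)/def2-SVP, in electronic energy, the D3(BJ) dispersion term lowers the barrier, counted from the separated molecules, by 5.0 kcal/mol. Now we leave that term out of the energy and keep the same geometries. That gives us a barrier of 43.3 kcal/mol in electronic energy above the separated molecules at B3LYP/def2-SVP//B3LYP-D3(BJ)/def2-SVP in the gas phase. Beside it on the board goes a -16.9 kcal/mol reaction energy in electronic energy between the separate, relaxed molecules of the two sides at B3LYP/def2-SVP//B3LYP-D3(BJ)/def2-SVP in the gas phase.

Two levels remain, each a single point on those geometries. One of them brings a barrier of 51.7 kcal/mol in electronic energy above the separated molecules at M06-2X/def2-TZVP//B3LYP-D3(BJ)/def2-SVP in the gas phase. For the two sides of the reaction we note a -11.2 kcal/mol reaction energy in electronic energy between the separate, relaxed molecules of the two sides at M06-2X/def2-TZVP//B3LYP-D3(BJ)/def2-SVP in the gas phase. Going from B3LYP-D3(BJ)/def2-SVP to M06-2X/def2-TZVP//B3LYP-D3(BJ)/def2-SVP, in electronic energy in the gas phase, raises the barrier, counted from the separated molecules, by 13.4 kcal/mol.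

On the line of the other we write a barrier of 51.9 kcal/mol in electronic energy above the separated molecules at ωB97M-V/def2-TZVP//B3LYP-D3(BJ)/def2-SVP in the gas phase. Next to that stands a -11.1 kcal/mol reaction energy in electronic energy between the separate, relaxed molecules of the two sides at ωB97M-V/def2-TZVP//B3LYP-D3(BJ)/def2-SVP in the gas phase. Going from B3LYP-D3(BJ)/def2-SVP to ωB97M-V/def2-TZVP//B3LYP-D3(BJ)/def2-SVP, in electronic energy in the gas phase, raises the barrier, counted from the separated molecules, by 13.6 kcal/mol.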